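Which bonds are new in the step `CC(=O)[N-:3][N+:1](C)=[CH2:7].C[C:5]#[CH:9]>>CC(=O)[N:3]1[N:1](C)[CH2:7][C:5](C)=[CH:9]1`, which are altered, and between which labelled atoms?

N3 of the azomethine imine `CC(=O)[N-:3][N+:1](C)=[CH2:7]` carries an acetyl group and a formal negative charge; its neighbour N1 carries a methyl group and a formal positive charge and is double-bonded to C7, a methylene end. In the alkyne `C[C:5]#[CH:9]`, C5 carries a methyl group and C9 carries a hydrogen, with a triple bond between them. As drawn, from left to right, this step is a 1,3-dipolar cycloaddition of an azomethine imine to an alkyne.

The reacting ends of the first molecule are C7 and N3, with N1 between them; those of the second are C5 and C9. The product is `CC(=O)[N:3]1[N:1](C)[CH2:7][C:5](C)=[CH:9]1`, a neutral molecule with a five-membered ring made of N3, N1, C7, C5 and C9. Two bonds are new on this side: C7-C5 forms between the methylene carbon and the methyl-bearing alkyne carbon, and N3-C9 forms between the acetyl-bearing nitrogen and the alkyne carbon with the hydrogen. No link between two atoms is gone entirely on the product side. C7-N1 drops to a single bond. C5-C9, triple on the left, stands as a double bond on the right. N3 and N1 carry no formal charge in the product.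

Each reaction energy is taken between the separate, relaxed molecules of the two sides; all energies are electronic energies in the gas phase; both levels are run on one set of geometries, from B3LYP-D3(BJ)/def2-SVP. From M06-2X/def2-TZVP to ωB97M-V/def2-TZVP this step's reaction energy goes from -59.1 kcal/mol to -61.9 kcal/mol, a shift of -2.8 kcal/mol. Among the 137 steps counted for this class, shifts run from -4.0 kcal/mol to -2.5 kcal/mol in eight cases of ten, with a median of -3.2 kcal/mol; this step is among those counted and lies inside that span. As to a further step of the class, its reaction energy at M06-2X/def2-TZVP less 3.2 kcal/mol stands for the one at ωB97M-V/def2-TZVP; 0.8 kcal/mol is the margin (how far that span reaches from its median); it is the shift's spread that the margin measures: how near either level comes to the true value is another matter. On this step: -59.1 kcal/mol less 3.2 kcal/mol gives -62.3 kcal/mol, against -61.9 kcal/mol at ωB97M-V/def2-TZVP, a gap of 0.4 kcal/mol, inside the margin.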